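`[H]/N=[CH:1]\[C:5](=C)/[CH:2]=[CH:3]/C`

A: Start with the bonds. C1-C3 forms and C5-C1 breaks. The imine carbon C1 leaves the branching carbon C5 of `[H]/N=[CH:1]\[C:5](=C)/[CH:2]=[CH:3]/C` and ends up on C3, the carbon that carries the methyl group.

B: And the two bonds between those ends?

A: C5-C2 rises to a double bond, and C2-C3 drops to a single bond. C5 keeps its methylene end, so in `[H]/N=[CH:1]\[CH:3](C)[CH:2]=[C:5]=C` it holds two double bonds in a row.

B: So the imine group moves from one end of the C5, C2, C3 chain to the other. Which atoms take part at the saddle point?

A: C1, C5, C2 and C3. At the transition state the reacting atoms form a ring of four atoms.

B: At which level was that geometry found?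

A: At B3LYP-D3(BJ)/def2-SVP, in the gas phase. The saddle point and the minima on both sides of it were optimised there. Every other level is a single point on those geometries.

B: Then the open questions are these. How high is the barrier at the geometry's own level? What do the other two levels give for it, and for the reaction energy? Which way does each shift go?

A: The convention comes before any number: energies are given in electronic energy at B3LYP-D3(BJ)/def2-SVP in the gas phase, unless something else is named, and a barrier is counted from the minimum at the reactant end of the path.

B: The barriers, then.

A: For this migration, on the geometries optimised at B3LYP-D3(BJ)/def2-SVP, the saddle point's and those of the minima on both sides, the barrier in electronic energy above the minimum at the reactant end of the path in the gas phase comes to 91.5 kcal/mol at B3LYP-D3(BJ)/def2-SVP, 91.5 kcal/mol at B3LYP/def2-SVP and 93.6 kcal/mol at ωB97M-V/def2-TZVP.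

B: Now the reaction energies, in the same order of levels.

A: For the geometry's own level the calculation finds a reaction energy in electronic energy between the minima at the two ends of the path at B3LYP-D3(BJ)/def2-SVP in the gas phase that comes to 17.5 kcal/mol. Next comes a reaction energy in electronic energy between the minima at the two ends of the path at B3LYP/def2-SVP//B3LYP-D3(BJ)/def2-SVP in the gas phase that comes to 17.4 kcal/mol. The third single point yields a reaction energy in electronic energy between the minima at the two ends of the path at ωB97M-V/def2-TZVP//B3LYP-D3(BJ)/def2-SVP in the gas phase that comes to 14.8 kcal/mol.

B: And the shifts of the barrier against the geometry's own level?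

A: Taking the levels in that order again, set against B3LYP-D3(BJ)/def2-SVP, B3LYP/def2-SVP//B3LYP-D3(BJ)/def2-SVP moves the barrier, counted from the minimum at the reactant end of the path, by 0.0 kcal/mol, which counts as about the same, both in electronic energy in the gas phase.

B: And the remaining one?

A: Set against B3LYP-D3(BJ)/def2-SVP, ωB97M-V/def2-TZVP//B3LYP-D3(BJ)/def2-SVP raises the barrier, counted from the minimum at the reactant end of the path, by 2.1 kcal/mol, both in electronic energy in the gas phase.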